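In `Fc1ccccc1[C:7]1=[CH:1][CH2:6][N:5]=[N:4][CH2:3]1` the six-membered ring holds two adjacent nitrogen atoms, N4 and N5, joined by a double bond, and each nitrogen carries a methylene group: C3 on N4 and C6 on N5. Next to C3 stands C7, which bears the ortho-fluorophenyl group and is joined by a double bond to C1. C1 carries one hydrogen and is bonded to C6. The aryl ring takes part in none of the bond changes as drawn. The step reads `Fc1ccccc1[C:7]1=[CH:1][CH2:6][N:5]=[N:4][CH2:3]1>>Fc1ccccc1[C:7]([CH:1]=[CH2:6])=[CH2:3].[N:5]#[N:4]`. Two bonds of the ring break, C6-N5 and C3-N4. C6-C1 rises to a double bond, and C7-C3 rises to a double bond. C1-C7 drops to a single bond, and N4-N5 rises to a triple bond. The aryl group stays on C7 of the open chain. The step drawn here, read from left to right, is a retro-Diels-Alder loss of dinitrogen from a 3,6-dihydropyridazine to a diene.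

The saddle point and the minima on both sides were optimised at B3LYP-D3(BJ)/def2-SVP in gas phase, and each further level in this account is a single point on those geometries. How high is the barrier of this step, and how far does the figure differ from one level to the next? The level is B3LYP-D3(BJ)/def2-SVP in the gas phase and the energies are given in electronic energy, unless something else is named; a barrier is counted from the reactant at its lowest located minimum.

Take a change of basis set first: in electronic energy in the gas phase, the change from B3LYP-D3(BJ)/def2-SVP to B3LYP-D3(BJ)/6-31G(d)//B3LYP-D3(BJ)/def2-SVP moves the barrier, counted from the reactant at its lowest located minimum, by 0.6 kcal/mol, which counts as about the same. Next comes a change of functional with the basis set kept: in electronic energy in the gas phase, the change from B3LYP-D3(BJ)/def2-SVP to PBE0-D3(BJ)/def2-SVP//B3LYP-D3(BJ)/def2-SVP raises the barrier, counted from the reactant at its lowest located minimum, by 4.0 kcal/mol. With a third functional on that same basis set, in electronic energy in the gas phase, the change from B3LYP-D3(BJ)/def2-SVP to ωB97X-D/def2-SVP//B3LYP-D3(BJ)/def2-SVP raises the barrier, counted from the reactant at its lowest located minimum, by 5.8 kcal/mol. The third functional on a further basis set completes the series: in electronic energy in the gas phase, the change from B3LYP-D3(BJ)/def2-SVP to ωB97X-D/6-311+G(d,p)//B3LYP-D3(BJ)/def2-SVP raises the barrier, counted from the reactant at its lowest located minimum, by 3.9 kcal/mol.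

What are the barriers themselves? The calculation arrives at an 11.0 kcal/mol barrier in electronic energy above the reactant at its lowest located minimum at B3LYP-D3(BJ)/def2-SVP in the gas phase. The second basis set yields a 10.4 kcal/mol barrier in electronic energy above the reactant at its lowest located minimum at B3LYP-D3(BJ)/6-31G(d)//B3LYP-D3(BJ)/def2-SVP in the gas phase. The second functional brings a 15.0 kcal/mol barrier in electronic energy above the reactant at its lowest located minimum at PBE0-D3(BJ)/def2-SVP//B3LYP-D3(BJ)/def2-SVP in the gas phase. For the third functional the computed value is a 16.8 kcal/mol barrier in electronic energy above the reactant at its lowest located minimum at ωB97X-D/def2-SVP//B3LYP-D3(BJ)/def2-SVP in the gas phase. On the further basis set that functional yields a 14.9 kcal/mol barrier in electronic energy above the reactant at its lowest located minimum at ωB97X-D/6-311+G(d,p)//B3LYP-D3(BJ)/def2-SVP in the gas phase.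

What separates the two sides of the step at these levels? The calculation assigns the step a -29.0 kcal/mol reaction energy in electronic energy between the separate, relaxed molecules of the two sides at B3LYP-D3(BJ)/def2-SVP in the gas phase. The second basis set yields a -27.3 kcal/mol reaction energy in electronic energy between the separate, relaxed molecules of the two sides at B3LYP-D3(BJ)/6-31G(d)//B3LYP-D3(BJ)/def2-SVP in the gas phase. The second functional brings a -20.9 kcal/mol reaction energy in electronic energy between the separate, relaxed molecules of the two sides at PBE0-D3(BJ)/def2-SVP//B3LYP-D3(BJ)/def2-SVP in the gas phase. For the third functional the computed value is a -26.9 kcal/mol reaction energy in electronic energy between the separate, relaxed molecules of the two sides at ωB97X-D/def2-SVP//B3LYP-D3(BJ)/def2-SVP in the gas phase. On the further basis set that functional yields a -31.7 kcal/mol reaction energy in electronic energy between the separate, relaxed molecules of the two sides at ωB97X-D/6-311+G(d,p)//B3LYP-D3(BJ)/def2-SVP in the gas phase.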